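Look at what is drawn before you ask for any number. You have two alkynes, `C[C:5]#[C:8]OC` and `C[C:5]#[C:8]CC`, and each meets the same azide, `N#CC[N:4]=[N+:1]=[N-:6]`. Which groups sit where? On the azide, N4 carries the cyanomethyl group and N6 is the terminal nitrogen, with N1 between the two. On the alkyne, C5 carries a methyl group in both cases. C8 carries the group that varies: a methoxy group, bound through its oxygen, in one member, and an ethyl group, bound through a methylene carbon, in the other. Now write out the reaction for the methoxy member, `N#CC[N:4]=[N+:1]=[N-:6].CO[C:8]#[C:5]C>>CO[c:8]1[n:6][n:1][n:4](CC#N)[c:5]1C`. Two bonds form, N4-C5 and N6-C8, and the ethyl member makes the same two. Where, then, has the change been made? Directly on C8, an atom that gains a bond. Nothing else differs between the two reactions. That leaves two open questions. How high is the barrier with each group on C8? And what differs at the two transition states, bond by bond and atom by atom?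

Take the barrier. What follows is electronic energy at ωB97M-V/def2-TZVP on geometries from B3LYP-D3(BJ)/def2-SVP in the gas phase wherever nothing else is named, with each barrier counted from the complex of the two partners. For the swap on C8, going from the ethyl member to the methoxy member raises the barrier in electronic energy above the complex of the two partners at ωB97M-V/def2-TZVP//B3LYP-D3(BJ)/def2-SVP in the gas phase by 5.3 kcal/mol, from 23.3 kcal/mol to 28.6 kcal/mol. Hold that beside a second pair of barriers. The ethyl member has a 19.1 kcal/mol barrier in electronic energy above the complex of the two partners at B3LYP-D3(BJ)/def2-SVP in the gas phase for the ethyl member. The methoxy member has a 23.8 kcal/mol barrier in electronic energy above the complex of the two partners at B3LYP-D3(BJ)/def2-SVP in the gas phase for the methoxy member.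

Now to the transition states. By bond order is meant the Wiberg bond order in the IAO basis, by charge the IAO charge, at B3LYP-D3(BJ)/def2-SVP. Which bond do you ask about? Take N6-C8, the one that closes on the atom carrying the varied group, and measure it against N4-C5. In the methoxy member, N6-C8 and N4-C5 are about equally far along at the transition state of the methoxy member. Turn to the ethyl member: N6-C8 and N4-C5 are about equally far along at the transition state of the ethyl member. Where do the two saddle points stand on their paths? The transition state is early in both members. Set the members side by side, and the two members are about the same in the mean share of their change in bond order that the two forming bonds have made, the charge on N4 and the charge on N6, all at the transition state. How evenly do the two new bonds change? The synchronicity at the transition state of the ethyl member, 0.90, is smaller than that at the transition state of the methoxy member, 0.98. Where does each step end? The reaction energy in electronic energy between the minima at the two ends of the path at ωB97M-V/def2-TZVP//B3LYP-D3(BJ)/def2-SVP in the gas phase for the methoxy member, -76.4 kcal/mol, is lower than that for the ethyl member, -69.9 kcal/mol.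

Now come back to the atom with the varied group on it. What charge sits on C8? The charge on C8 at the transition state of the ethyl member, -0.05 e, is more negative than that at the transition state of the methoxy member, 0.10 e. And on C5, the alkyne carbon with the methyl group? The charge on C5 at the transition state of the ethyl member, -0.01 e, is more positive than that at the transition state of the methoxy member, -0.08 e. Does the charge on C5 go along with the barrier here?

In this pair the lower barrier in electronic energy above the complex of the two partners at ωB97M-V/def2-TZVP//B3LYP-D3(BJ)/def2-SVP in the gas phase goes with the less negative charge on C5 at the transition state.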